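`C[C@@H:1]1[CH:3]=[C:4](c2cccc(F)c2)[CH2:9][N:7]=[N:5]1`

What can be read off the drawing, and nothing more? The reactant is a six-membered ring. C1 carries a methyl group and one hydrogen, and its ring neighbours are C3 and N5. C3 has one hydrogen and is doubly bonded to C4. C4 bears an aryl ring with a fluorine on it, and its other ring neighbour is C9, a methylene carbon. C9 is bonded to N7, and N7 is doubly bonded to N5, which closes the ring back to C1.

Does the drawing also say what leaves? The reaction as drawn is `C[C@@H:1]1[CH:3]=[C:4](c2cccc(F)c2)[CH2:9][N:7]=[N:5]1>>C/[CH:1]=[CH:3]/[C:4](c1cccc(F)c1)=[CH2:9].[N:7]#[N:5]`. As drawn, from left to right, this step is a retro-Diels-Alder loss of dinitrogen from a 3,6-dihydropyridazine to a diene.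

Which bonds have to change? C1-N5 and C9-N7 break. C1-C3 rises to a double bond, C4-C9 rises to a double bond, and C3-C4 drops to a single bond. N7-N5 goes from a double bond to the triple bond of dinitrogen. The methyl group stays on C1 and the aryl ring stays on C4. That list names the bonds and nothing else: it gives no height, no sequence and no place for the transition state.

What could be argued from the structures alone? The forecaster reasoned that the driving force should be very large, with dinitrogen forming and the aryl diene gaining full conjugation. The forecaster concluded that the transition state should sit early on the path. The forecaster argued that electron density left at C1 would spread over C1, C3 and C4 and onto the aryl ring. At C9 the aryl group would sit on the central carbon and should help much less. The methyl group on C1 should add a further small stabilisation. The forecaster concluded that C1-N5 should break ahead of C9-N7. It also expected a single event with no discrete intermediate, since the second bond should give way as soon as dinitrogen starts to form. The forecaster reasoned that a real barrier should remain, since two single bonds would have to stretch while the triple bond would pay off only late.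

Each of these claims needs its own number, so the path has to be walked from the reactant end. What follows is electronic energy at B3LYP-D3(BJ)/def2-SVP in the gas phase wherever nothing else is named, with each barrier counted from the minimum at the reactant end of the path. The bond orders are of Wiberg's kind, in the IAO basis.

The atoms to watch are the two ring carbons that are bound to nitrogen. Look at their bonds to N5 and N7: 4% into the stretch of the path in which the bonds change, the electronic energy at B3LYP-D3(BJ)/def2-SVP in the gas phase stands at 3.0 kcal/mol above the minimum at the reactant end of the path; C1-N5 is 1.63 Å long (bond order 0.84), C9-N7 is 1.55 Å long (0.90).

Where on this stretch does the summit stand? The transition state comes at 28% of the stretch of the path in which the bonds change. And what do the same two bonds look like there? 28% into the stretch of the path in which the bonds change, the electronic energy at B3LYP-D3(BJ)/def2-SVP in the gas phase stands at 9.0 kcal/mol above the minimum at the reactant end of the path; C1-N5 is 1.90 Å long (bond order 0.53), C9-N7 is 1.76 Å long (0.64).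

How high is that summit, then? The calculation gives a barrier of 9.0 kcal/mol in electronic energy above the minimum at the reactant end of the path at B3LYP-D3(BJ)/def2-SVP in the gas phase. Beside it stands a barrier of 12.3 kcal/mol in electronic energy above the minimum at the reactant end of the path at ωB97M-V/def2-TZVP//B3LYP-D3(BJ)/def2-SVP in the gas phase. On the height, the blind forecast of 30.0 kcal/mol for the barrier in electronic energy above the minimum at the reactant end of the path at B3LYP-D3(BJ)/def2-SVP in the gas phase was 21.0 kcal/mol too high. Concerning position, the blind forecast that the transition state would be early holds: judged by how far the bond changes have come, the transition state is early.

Do the two carbon-nitrogen bonds give way one after the other, or in one movement? A fair test is the point at which each has gone through the middle of its change. C1-N5 reaches half of its change at 32% of the stretch of the path in which the bonds change, and C9-N7 reaches half of its change at 38% of that stretch. As for the sequence, the blind forecast that C1-N5 would change before C9-N7 along the path has the numbers leaning in its favour: they put C1-N5 ahead, though not by enough on every measure for a firm call. The forecast that the path would run in one stage holds: along the path the bonds change in one stage.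

What is left of the two bonds beyond the summit? 75% into the stretch of the path in which the bonds change, the electronic energy at B3LYP-D3(BJ)/def2-SVP in the gas phase stands at 12.6 kcal/mol below the minimum at the reactant end of the path; C1-N5 is 2.32 Å long (bond order 0.10), C9-N7 is 2.29 Å long (0.12). The point at 75% of that stretch is not the path's end: its energy stands 18.5 kcal/mol above the minimum at the product end of the path. The whole step has a reaction energy in electronic energy between the minima at the two ends of the path at B3LYP-D3(BJ)/def2-SVP in the gas phase that comes to -31.1 kcal/mol.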